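`CC[CH:3]=[N+:9]=[N-:1].C[C:5](C(=O)C(F)(F)F)=[CH2:8]`

What becomes of the atoms of this step, from one side to the other?

Start with the ring of five atoms in which the bonds change, C3, N9, N1, C5 and C8, and read it off the step as drawn: `CC[CH:3]=[N+:9]=[N-:1].C[C:5](C(=O)C(F)(F)F)=[CH2:8]>>CC[C@@H:3]1[N:9]=[N:1][C@@:5](C)(C(=O)C(F)(F)F)[CH2:8]1`. The step drawn here, read from left to right, is a 1,3-dipolar cycloaddition of a diazo compound to an alkene.

The left side holds two separate molecules. The diazo compound `CC[CH:3]=[N+:9]=[N-:1]` ends in the chain of atoms C3, N9 and N1, with a formal positive charge on N9 and a formal negative charge on N1; C3 carries an ethyl group and one hydrogen. The alkene `[CH2:8]=[C:5](C)C(=O)C(F)(F)F` has its double bond between C5 and C8. C8 is a methylene end, while C5 carries a methyl group and a carbonyl group, and the carbon of that carbonyl group bears a trifluoromethyl group.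

The right side holds one cyclic molecule, `CC[C@H:3]1[CH2:8][C@:5](C)(C(=O)C(F)(F)F)[N:1]=[N:9]1`. Two bonds are new in it: C3-C8 joins the carbon of the diazo compound to the methylene end, and N1-C5 joins the terminal nitrogen to the substituted carbon of the alkene. C3-N9 drops to a single bond, and C8-C5 drops to a single bond. The formal charges on N9 and N1 are gone from the product. C3 and C5 are stereocentres in the product, each drawn with a defined configuration.

Both reaction energies are taken between the separate, relaxed molecules of the two sides, the reactant side's energy being taken off the product side's; energies, geometries and harmonic frequencies alike come from B3LYP-D3(BJ)/def2-SVP, gas phase; throughout this class two molecules become one; 298.15 K, every species an ideal gas at 1 atm. A correction of +18.9 kcal/mol leads from this step's reaction energy of -31.9 kcal/mol in electronic energy to -13.0 kcal/mol in free energy. By itself the entropy term is +15.7 kcal/mol: of two molecules' translation and rotation only one molecule's is left in the product; beside the entropy term stands +3.2 kcal/mol of zero-point energy and thermal enthalpy. Across all classes, over 22,021 computed steps in which two molecules become one (none larger than 28 non-hydrogen atoms), around a median of +18.1 kcal/mol, four in five of the corrections lie from +16.1 kcal/mol to +19.7 kcal/mol; so a step of no known class is estimated by its electronic reaction energy plus 18.1 kcal/mol, with 2.0 kcal/mol as the margin. That count is mostly of cycloadditions, though, and a whole class of any kind can lie outside its margin, often at about 15 kcal/mol. Counting this class alone, 719 steps give a median correction of +18.4 kcal/mol, four in five between +17.2 kcal/mol and +19.5 kcal/mol; the step told here stands inside that range. The class's rule gives a further step's reaction energy in free energy as its electronic reaction energy plus 18.4 kcal/mol, give or take 1.2 kcal/mol, as far as that range reaches from the median; it is the correction's spread that the margin measures: how accurate the reaction energy is at this level is another matter. On this step the coarser rule gives -13.8 kcal/mol against -13.0 kcal/mol computed: 0.8 kcal/mol apart, inside the coarser rule's margin of 2.0 kcal/mol. The class's rule on this step: -31.9 kcal/mol plus 18.4 kcal/mol gives -13.5 kcal/mol, 0.5 kcal/mol from the computed -13.0 kcal/mol, inside the class's margin of 1.2 kcal/mol; of the two the class's rule lands nearer.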